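Which bonds are made and which are broken in `C/[N:3]=[N+:7](\C)[N-:8]C(=O)C(F)(F)F.c1ccc([C:9]#[CH:4])nc1>>C[N:3]1[N:7](C)[N:8](C(=O)C(F)(F)F)[C:9](c2ccccn2)=[CH:4]1`, and what barrier does the calculation give for this step?

As drawn, from left to right, this step is a 1,3-dipolar cycloaddition of an azimine to an alkyne.

The bonds to be made are N3-C4 and N8-C9, and none has to break. N3-N7 drops to a single bond. C4-C9 is a triple bond in the alkyne and a double bond in the product.

The azimine `C/[N:3]=[N+:7](\C)[N-:8]C(=O)C(F)(F)F` is a chain of three nitrogen atoms, N3, N7 and N8. N3, the doubly bonded end, carries a methyl group. N7, the middle atom, carries a second methyl group and the formal positive charge. N8, the other end, carries the formal negative charge and a trifluoroacetyl group, attached through its carbonyl carbon.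

The alkyne `[CH:4]#[C:9]c1ccccn1` is an ethynylpyridine. C9 is the alkyne carbon attached to the six-membered pyridine ring, at the ring carbon next to the ring nitrogen. C4 is the alkyne's end and carries the hydrogen. The methyl-bearing end of the azimine, N3, bonds to C4, and the acylated end, N8, bonds to the pyridine-bearing C9.

All atoms of the product `C[N:3]1[CH:4]=[C:9](c2ccccn2)[N:8](C(=O)C(F)(F)F)[N:7]1C` are formally neutral, and N3, N7, N8, C9 and C4 form its new ring.

Barriers are heights above the separated molecules; every barrier here is an electronic energy at B3LYP-D3(BJ)/def2-SVP; the structures are the gas-phase ones throughout, and a solvent model is laid on them in single-point calculations. This step's barrier stands at 3.9 kcal/mol in the gas phase and at 10.2 kcal/mol in a conductor-like polarizable continuum model of acetonitrile: the change of medium shifts the barrier by +6.3 kcal/mol. With 406 steps of this class counted, a median shift of +3.6 kcal/mol is found, and a span of +1.4 kcal/mol to +5.9 kcal/mol for eight of ten; this step is one of the counted; it lies above that span. When a further step of the class is taken up, the class's rule gives that step's barrier in the conductor-like model of acetonitrile as the one in the gas phase plus 3.6 kcal/mol; the margin that goes with the estimate is 2.3 kcal/mol, the span's greatest distance from the median; the margin tells how well the one medium's barrier can stand in for the other's, nothing on the continuum model's accuracy; more than half of the median shift is margin here (2.3 kcal/mol of 3.6 kcal/mol): the direction carries to a further step, the size much less so. On the present step 3.9 kcal/mol plus 3.6 kcal/mol comes out at 7.5 kcal/mol, and the calculation in the conductor-like model of acetonitrile has 10.2 kcal/mol; the gap, 2.7 kcal/mol, lies outside the margin; without the 3.6 kcal/mol of the rule the gap is 6.3 kcal/mol.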